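I start where the forecaster started, with the drawn reactant `C[NH:6][C:8](=O)[N:5]=[C:1](C)C` and the drawn product `C[NH:6][C:1](C)(C)[N:5]=[C:8]=O`. The methylamino nitrogen N6 sits on the carbonyl carbon C8. In the product it sits on C1, the carbon that bears two methyl groups. So C1-N6 forms and N6-C8 breaks. C1, N5, C8 and N6 are linked in a row, so the reacting atoms close a ring of four atoms at the transition state.

Now the forecaster's reasoning. The forecaster pictured the lone pair on N6 reaching for C1 while N6 lets go of C8. It reasoned that this geometry of attack should ease a four-centre shift somewhat. Against that, the forecaster argued that a ring of four atoms would be costly. It thought that pulling N6 off C8 would cost the urea-type conjugation. It also thought that the two methyl groups on C1 would get in the way of the incoming nitrogen. The forecaster weighed these effects and expected a barrier between easy and prohibitive.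

On geometry, the forecaster reasoned that the new bond should be partly made at the saddle point. It expected the old bond to be stretched from an amide-type length. The two partial bonds should then be alike in length, the forecaster concluded, and so it expected a central transition state.

Now I turn to the calculation.

Geometry comes before energy. At the start the calculation gives an N6-C8 distance of 1.37 Å at the reactant end of the path. At the saddle point it gives C1-N6 at 2.01 Å and N6-C8 at 1.55 Å at the transition state. The new bond ends with a C1-N6 distance of 1.45 Å at the product end of the path. As for the course of the path, the path has a single stage.

How far have the bonds changed? A convention is needed here: by bond order is meant the Wiberg bond order in the IAO basis, by charge the IAO charge. The calculation gives a C1-N6 bond order of 0.44 at the transition state and an N6-C8 bond order of 0.81. In terms of progress, C1-N6 has made 41% of its change in bond order, and N6-C8 has made 33% of its change in bond order. I also note on average the two forming and breaking bonds stand at 37% of their change in bond order.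

Now the energy. The convention: barriers are counted from the minimum at the reactant end of the path; unless something else is named they are given in electronic energy, in the gas phase, at B3LYP-D3(BJ)/def2-SVP. The calculation gives a barrier of 45.0 kcal/mol in electronic energy above the minimum at the reactant end of the path at B3LYP-D3(BJ)/def2-SVP in the gas phase. Between the ends of the path it gives a reaction energy of 6.3 kcal/mol in electronic energy between the minima at the two ends of the path at B3LYP-D3(BJ)/def2-SVP in the gas phase.

I go through the verdicts item by item. On the height of the climb: the blind forecast of 36.0 kcal/mol for the barrier in electronic energy above the minimum at the reactant end of the path at B3LYP-D3(BJ)/def2-SVP in the gas phase came out 9.0 kcal/mol too low. On the forming bond: the blind forecast of 1.85 Å for C1-N6 at the transition state came out 0.16 Å too short. On the breaking bond: the forecast of 1.75 Å for N6-C8 came out 0.20 Å too long. On the place of the saddle point along the path: the blind forecast that the transition state would be central does not hold: the saddle point is early.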